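Notes to self on an acetyl shift, forecast against calculation. The forecaster thought, on first seeing the structures, of a shift of the acetyl group from nitrogen to carbon. The reaction as drawn is `C[C:7](=O)[N:3](C)/[C:9](O)=[C:6](\C)O>>C[C:7](=O)[C@@:6](C)(O)/[C:9](O)=[N:3]/C`. Reading it off myself: in the reactant `C[C:7](=O)[N:3](C)/[C:9](O)=[C:6](\C)O` the acetyl carbon C7 is bonded to N3, N3 is bonded to C9, and C9 is double-bonded to C6. Both C9 and C6 carry a hydroxy group, and C6 also carries a methyl group. In the product `C[C:7](=O)[C@@:6](C)(O)/[C:9](O)=[N:3]/C` C7 is bonded to C6, which now has four single bonds, and the double bond is drawn between C9 and N3. Between the two pictures C7-C6 forms and N3-C7 breaks. N3-C9 rises to a double bond, and C9-C6 drops to a single bond. The reacting atoms N3, C7, C6 and C9 make a ring of four atoms at the saddle point.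

Now the forecaster's reasoning. The forecaster pictured C7 bridging N3 and C6 in that four-membered array, and it reasoned that such an arrangement should be costly in energy. The forecaster argued that the two hydroxy groups would make C6 strongly nucleophilic. It thought that the carbonyl oxygen on C7 could take up negative charge building on the migrating acetyl group. The forecaster expected these two effects to bring the barrier below that of a plain alkyl shift. On the balance of the two sides, the forecaster reasoned that the loss of the amide bonding would be partly repaid by the new carbon-carbon bond and the iminol. The forecaster judged that the reaction should be roughly thermoneutral or mildly exothermic, and it inferred that the transition state would be central. The forecaster expected a long forming bond and a stretched breaking bond that was still engaged, with the acetyl group shared almost evenly between N3 and C6.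

Next, geometry. At the saddle point the calculation gives 2.12 Å for C7-C6 and 1.54 Å for N3-C7 at the transition state. A note on definitions: charges are IAO charges and bond orders are Wiberg bond orders in the IAO basis, at B3LYP-D3(BJ)/def2-SVP on the data set's geometries. With those, the calculation gives a C7-C6 bond order of 0.35 at the transition state and an N3-C7 bond order of 0.80. For the two bonds inside the ring that stay bonded, it gives an N3-C9 bond order of 1.35 and a C9-C6 bond order of 1.19. On how far each has changed: C7-C6 has made 37% of its change in bond order, and N3-C7 has made 30% of its change in bond order. As an average, the two forming and breaking bonds have made 33% of their change in bond order on average. The charges the calculation gives are 0.39 e on C7, -0.19 e on N3 and 0.05 e on C6.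

Now the energies. A note on the convention: energies are given in electronic energy at B3LYP-D3/TZVP in the gas phase, unless something else is named, and a barrier is counted from the reactant as the data set optimised it on its own. The RGD1 data set reports no path followed from this saddle point at a DFT level; it assigned the saddle point to this reaction with a trained classifier; the energies, at B3LYP-D3/TZVP, are the set's own, and the bond orders and charges are ours, at B3LYP-D3(BJ)/def2-SVP on the set's geometries. For the forward step the calculation gives a barrier in electronic energy at B3LYP-D3/TZVP in the gas phase (above the reactant as the data set optimised it on its own) that comes to 44.7 kcal/mol. Between the two sides it gives a reaction energy of -7.6 kcal/mol in electronic energy at B3LYP-D3/TZVP in the gas phase (between the molecules of the two sides, each as the data set optimised it on its own). For the way back it gives a 52.3 kcal/mol reverse barrier in electronic energy at B3LYP-D3/TZVP in the gas phase (above the product as the data set optimised it on its own).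

Verdicts, item by item. On the forming bond: the blind forecast of 2.10 Å for C7-C6 at the transition state was 0.02 Å too short, which counts as a hit. On the breaking bond: the forecast of 1.90 Å for N3-C7 was 0.36 Å too long. On the position of the transition state: the blind forecast that the transition state would be central does not hold: this is an early transition state. On the barrier: the blind forecast of 36.0 kcal/mol for the barrier in electronic energy at B3LYP-D3/TZVP in the gas phase (above the reactant as the data set optimised it on its own) was 8.7 kcal/mol too low.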